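`C[c:9]1[n:8][n:7](-c2cc(F)cc(F)c2)[c:3](=O)[o:6]1`

Start with what you can read off the drawing. The five-membered ring holds C9, N8, N7, C3 and O6. A methyl group sits on C9, and a phenyl ring with two fluorines sits on N7. C3 carries a doubly bonded oxygen and sits between N7 and the ring oxygen O6. N8 bears no substituent and links C9 to N7. Here is the step: `C[c:9]1[n:8][n:7](-c2cc(F)cc(F)c2)[c:3](=O)[o:6]1>>C[C:9]#[N+:8][N-:7]c1cc(F)cc(F)c1.O=[C:3]=[O:6]`. The step drawn here, read from left to right, is a loss of carbon dioxide from a 1,3,4-oxadiazol-2(3H)-one to a nitrile imine. What has to go? C9-O6 breaks and N7-C3 breaks, and no bond forms in this step. On the right you see C9 triply bonded to N8, a formal plus on N8 and a formal minus on N7, beside the carbon dioxide made of C3, O6 and the carbonyl oxygen.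

What would you say from this alone? From the structures the forecaster reasoned that no new bond would pay for the two that break. The product pair should therefore lie above the reactant, and the transition state should resemble the products and come late. The forecaster thought that strong heating would be needed, and that the barrier would reflect this endothermic balance. The forecaster argued that N7-C3 would be held by amide-like conjugation from the N7 lone pair, so it expected C9-O6 to give way first. N7-C3 should then let go only afterwards, and the forecaster concluded that the path would run in two stages.

Now follow the calculation along the path. Energies are given in electronic energy at B3LYP-D3(BJ)/def2-SVP in the gas phase, unless something else is named, and a barrier is counted from the minimum at the reactant end of the path. Bond orders are Wiberg bond orders in the IAO basis. Keep your eye on C9-O6 and N7-C3. 24% into the stretch of the path in which the bonds change, the electronic energy at B3LYP-D3(BJ)/def2-SVP in the gas phase stands at 35.9 kcal/mol above the minimum at the reactant end of the path; C9-O6 is 1.83 Å long (bond order 0.65), N7-C3 is 1.52 Å long (0.90).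

Where does the transition state lie? The transition state comes at 55% of the stretch of the path in which the bonds change. On its position, the blind forecast that the transition state would be late holds: the two breaking bonds have made 70% of their change in bond order at the transition state, on average: by that measure (under 40% early, over 60% late) it is late; where it lies on the way, in per cent of the stretch, is another measure. How high does it stand? You get a barrier in electronic energy above the minimum at the reactant end of the path at ωB97M-V/def2-TZVP//B3LYP-D3(BJ)/def2-SVP in the gas phase that comes to 59.1 kcal/mol. Beside it stands a barrier in electronic energy above the minimum at the reactant end of the path at B3LYP-D3(BJ)/def2-SVP in the gas phase that comes to 53.6 kcal/mol. The blind forecast of 38.0 kcal/mol for the barrier in electronic energy above the minimum at the reactant end of the path at B3LYP-D3(BJ)/def2-SVP in the gas phase was 15.6 kcal/mol too low.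

Do the two bonds change together or one after the other? C9-O6 is half changed at 30% of the stretch of the path in which the bonds change, and N7-C3 is half changed at 51% of that stretch. C9-O6 is further along than N7-C3 at the transition state. Regarding the sequence, the blind forecast that C9-O6 would change before N7-C3 along the path has the numbers leaning its way: they put C9-O6 ahead, though not by enough on every measure for a firm call. As for the shape of the profile, the forecast that the path would run in two stages does not hold: the path has a single stage.

Return once more to C9-O6 and N7-C3. 75% into the stretch of the path in which the bonds change, the electronic energy at B3LYP-D3(BJ)/def2-SVP in the gas phase stands at 50.2 kcal/mol above the minimum at the reactant end of the path; C9-O6 is 2.50 Å long (bond order 0.04), N7-C3 is 1.99 Å long (0.29). The point at 75% of that stretch is not the path's end: its energy stands 13.1 kcal/mol above the minimum at the product end of the path. For the whole step, the calculation gives a reaction energy in electronic energy between the minima at the two ends of the path at B3LYP-D3(BJ)/def2-SVP in the gas phase that comes to 37.1 kcal/mol.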